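The forecaster thought first of a ring: on seeing `N[O:3][CH3:5]` next to `C/[CH:4]=[CH:2]\O`, it pictured the four reacting atoms closing into a four-membered cycle. Let us put the atoms on the board ourselves. In the reactants C5 is the methyl carbon on O3, and O3 carries the amino group. C2 and C4 are the two alkene carbons of the second reactant, C2 with the hydroxyl group and C4 with a methyl group. In the product `C[CH:4]([CH:2](O)[O:3]N)[CH3:5]` we see what has changed. C5-C4 forms, O3-C2 forms, C5-O3 breaks, and the double bond C2-C4 drops to a single bond.

Now the reasoning toward the guesses. The forecaster reasoned that C4 would be the natural partner for the methyl carbon, and that C2 would be the natural partner for the oxygen. The forecaster argued that a saturated methyl carbon would have to be attacked and displaced in one motion inside so small a ring. It reasoned that orbital overlap should be poor in such a cycle, so the barrier should be very high. The forecaster thought that trading a pi bond for a sigma bond should leave the product more stable than the reactants. For the geometry, the forecaster pictured the methyl carbon held between O3 and C4 by two stretched partial bonds. It expected the breaking carbon-oxygen bond to be the shorter one and the closing oxygen-carbon contact to be the longer one. The forecaster reasoned that the oxygen closure would come behind the carbon-carbon bond. The forecaster judged that the energy release and the cost of the ring should offset each other, so the transition state should be central.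

We turn to what the calculation gives, geometry first. The saddle point shows C5-C4 at 2.28 Å and O3-C2 at 2.01 Å and C5-O3 at 2.09 Å at the transition state. On the two bonds at oxygen: C5-O3 at the transition state, 2.09 Å, is longer than O3-C2, 2.01 Å. The forecaster's guess that the breaking bond would be the shorter of the two does not hold. Before we speak of bond orders we fix the terms: bond orders are Wiberg bond orders in the IAO basis and charges are IAO charges, at B3LYP-D3(BJ)/def2-SVP on the data set's geometries. On how much each bond has changed: C5-C4 has made 43% of its change in bond order at the transition state, O3-C2 has made 37% of its change in bond order, and C5-O3 has made 57% of its change in bond order. The calculation also gives a bond order of 1.40 for C2-C4. Over the ring as a whole, the three forming and breaking bonds have made 46% of their change in bond order on average, and the calculation gives a synchronicity of 0.88 at the transition state.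

Now we need energies, and a convention for them: barriers are counted from the separate reactants, each as the data set optimised it on its own; unless something else is named they are given in electronic energy, in the gas phase, at B3LYP-D3/TZVP. The RGD1 data set gives the energies, at B3LYP-D3/TZVP; ours, on the set's geometries, are the bond orders and charges, at B3LYP-D3(BJ)/def2-SVP; the set assigned the saddle point to this reaction with a trained classifier, and it reports no path followed from it at a DFT level. For the forward step the calculation gives a barrier in electronic energy at B3LYP-D3/TZVP in the gas phase (above the separate reactants, each as the data set optimised it on its own) that comes to 64.3 kcal/mol. For the balance between the two sides it gives a reaction energy of -31.1 kcal/mol in electronic energy at B3LYP-D3/TZVP in the gas phase (between the molecules of the two sides, each as the data set optimised it on its own). For the way back it gives a 95.4 kcal/mol reverse barrier in electronic energy at B3LYP-D3/TZVP in the gas phase (above the product as the data set optimised it on its own).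

That leaves the verdicts, item by item. On the height of the barrier: the blind forecast of 57.0 kcal/mol for the barrier in electronic energy at B3LYP-D3/TZVP in the gas phase (above the separate reactants, each as the data set optimised it on its own) was 7.3 kcal/mol too low. On the closing bond at oxygen: the blind forecast of 2.15 Å for O3-C2 at the transition state was 0.14 Å too long, which counts as a hit. On the breaking bond at the methyl carbon: the forecast of 2.05 Å for C5-O3 was 0.04 Å too short, which counts as a hit. On the look of the saddle point: the blind forecast that the transition state would be central holds: the transition state is central.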